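`CO[c:5]1[cH:9][cH:4]c(=O)o[cH:8]1.CO[C:1]#[CH:6]>>CO[C:5]1=[CH:9][C@H:4]2C(=O)O[C@@H:8]1[C:1](OC)=[CH:6]2`

`O=c1o[cH:8][c:5](C(F)(F)F)[cH:9][cH:4]1.CO[C:1]#[CH:6]>>CO[C:1]1=[CH:6][C@H:4]2C(=O)O[C@@H:8]1[C:5](C(F)(F)F)=[CH:9]2`

As drawn, from left to right, either reaction is a Diels-Alder reaction of a 2-pyrone with an alkyne.

The single change between the two: the group on C5 of the pyrone, a methoxy group in the methoxy member and a trifluoromethyl group in the trifluoromethyl member. The rest of the drawings is shared. The pyrone is a ring of six atoms, five carbons and one oxygen, with a carbonyl on a carbon beside the ring oxygen. Going round from that carbonyl carbon: C4, C9, C5, C8, then the ring oxygen. The diene runs over C4, C9, C5 and C8, with C4 and C8 as its ends. The partner in both members is methoxyethyne: C1 carries a methoxy group of its own, C6 a hydrogen. Note for later: the methoxy member therefore holds two methoxy groups, and only the one on C5 is the varied group.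

Two bonds form in both members, C4-C6 and C8-C1, and no bond breaks as drawn. In the ring, C4-C9 drops to a single bond, C5-C8 drops to a single bond, and C9-C5 rises to a double bond. The triple bond C6-C1 ends up double.

The varied group sits on C5, an inner diene carbon that is in neither new bond, directly next to C8, which is.

Each product is a bicyclic lactone with C4 and C8 as bridgeheads, joined by three bridges of two atoms each: C9 and C5, carrying the varied group on C5; C6 and C1, carrying the methoxy group on C1; and the ester carbon with its oxygen.

Electronic energy and the gas phase apply to every barrier here; gaps of 1.0 kcal/mol or less are left uncalled; the energies at both levels rest on the geometries optimised at B3LYP-D3(BJ)/def2-SVP; either member's barrier starts from the separated molecules.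

At B3LYP-D3(BJ)/def2-SVP one finds a barrier of 15.7 kcal/mol for the methoxy member and of 17.2 kcal/mol for the trifluoromethyl member, a gap of 1.5 kcal/mol with the methoxy member as the lower.

For the methoxy member the barrier at ωB97M-V/def2-TZVP is 20.1 kcal/mol, for the trifluoromethyl member it is 21.3 kcal/mol: the two lie 1.2 kcal/mol apart, and the methoxy member has the lower barrier.

Set against B3LYP-D3(BJ)/def2-SVP, ωB97M-V/def2-TZVP moves the methoxy member's barrier by +4.4 kcal/mol and the trifluoromethyl member's by +4.1 kcal/mol; with its sign, as the trifluoromethyl member's barrier less the methoxy member's, the gap reads +1.5 kcal/mol and then +1.2 kcal/mol: a move of 0.3 kcal/mol.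

Among 533 counted pairs that 315 reactions of the class form, by size, the median move is 4.6 kcal/mol for a barrier and 0.6 kcal/mol for a gap, and eight gaps of ten move by 1.4 kcal/mol or less; of the 344 pairs whose gap is called at B3LYP-D3(BJ)/def2-SVP, the order at ωB97M-V/def2-TZVP is the same in 251, the reverse in 14 and too close to call in 79; this pair is one of those counted.

If a further pair of this class is in question, the gap at B3LYP-D3(BJ)/def2-SVP stands for the gap at ωB97M-V/def2-TZVP, give or take 1.4 kcal/mol in eight cases of ten; a barrier by itself moves by 4.6 kcal/mol in the median, at least twice as far as a gap (0.6 kcal/mol); none of these numbers says how accurate either level is.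

With 0.3 kcal/mol, the move of this pair's gap lies within the allowance of 1.4 kcal/mol; the pair's order holds: the methoxy member has the lower barrier at B3LYP-D3(BJ)/def2-SVP and at ωB97M-V/def2-TZVP.

How often such an estimate holds was counted on some computed cases of the class; for further cases it may hold less often.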